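A: On seeing `[CH2:4]=[CH:3]/[CH:2]=[CH:9]\[C@@H:6](C)O[Si](C)(C)C`, the forecaster thought at once of a hydrogen that wanders along the cis diene from one end to the other. H6 stands on C6, the carbon that also bears a methyl group and the silyloxy group. C6 is joined to C9, and the chain runs on through C2 and C3 to the methylene end C4.

B: And what must change, as drawn?

A: H6-C6 breaks and H6-C4 forms. C6-C9 rises to a double bond and C9-C2 drops to a single bond. C2-C3 rises to a double bond and C3-C4 drops to a single bond. The outcome is `C/C=C\C=C(\C)O[Si](C)(C)C`.

B: How did the forecaster get from there to a barrier?

A: The forecaster reasoned that shifts of this kind in open-chain dienes are costly. It reasoned that C6 would take on positive or radical character as the hydrogen leaves, and that a lone pair of the oxygen on that carbon should steady it. The forecaster argued that the product should be the more stable side, in the mistaken belief that conjugation would extend over the whole chain (in fact the diene only shifts into conjugation with the oxygen, leaving C4 as a saturated methyl group). Both effects were expected to pull the barrier somewhat below that of a plain hydrocarbon diene.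

B: And the look of the saddle point?

A: The forecaster inferred from the expected release of energy that the transition state should come early. The hydrogen was expected to stay nearer to C6, so the new bond to C4 should still be the longer of the two.

B: Then the geometry. Where is the hydrogen?

A: The optimised saddle point has H6-C4 at 1.44 Å at the transition state. The forecast of 1.50 Å for H6-C4 is 0.06 Å longer than the calculated value and counts as a hit.

B: And the bond to the carbon it leaves?

A: The same structure shows H6-C6 at 1.43 Å. For this distance, the forecast of 1.38 Å for H6-C6 is 0.05 Å shorter than the calculated value and counts as a hit.

B: What moves in the imaginary mode?

A: The saddle point has a single imaginary frequency of 1568i cm-1, and H6-C6 makes up 53% of the stretching of the two forming and breaking bonds in the imaginary mode.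

B: Now the height of it. What convention?

A: A word on that: unless something else is named, an energy here is an electronic energy at ωB97M-V/def2-TZVP on geometries from B3LYP-D3(BJ)/def2-SVP in the gas phase, and a barrier is counted from the reactant at its lowest located minimum. The climb comes out as a barrier in electronic energy above the reactant at its lowest located minimum at ωB97M-V/def2-TZVP//B3LYP-D3(BJ)/def2-SVP in the gas phase that comes to 37.8 kcal/mol. On the height, the blind forecast of 31.0 kcal/mol for the barrier in electronic energy above the reactant at its lowest located minimum at ωB97M-V/def2-TZVP//B3LYP-D3(BJ)/def2-SVP in the gas phase lies 6.8 kcal/mol under the calculated value.

B: And the two sides against each other?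

A: The calculation finds a -7.0 kcal/mol reaction energy in electronic energy between the separate, relaxed molecules of the two sides at ωB97M-V/def2-TZVP//B3LYP-D3(BJ)/def2-SVP in the gas phase.

B: How far have the bonds come at the top?

A: To fix the terms, charges are IAO charges and bond orders are Wiberg bond orders in the IAO basis, at B3LYP-D3(BJ)/def2-SVP. In these terms H6-C4 has covered 47% of the way to its product bond order at the transition state, and H6-C6 has covered 51% of the way to its product bond order.

B: That leaves the position of the saddle point on the path.

A: The blind forecast that the transition state would be early does not hold: the saddle point is central.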